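I look at what the forecaster saw: `c1(-c2cccc(c2)O)c[c:12]2[cH:4][cH:3][c:11]([c:6](S(=O)(c3ccccc3)=O)[c:13]2cc1)[O:5][CH2:1][CH:2]=[CH2:10]>>c1(cc[c:13]2=[C:6]([C:11](=[O:5])[C@@H:3]([CH2:10][CH:2]=[CH2:1])[CH:4]=[c:12]2c1)S(=O)(=O)c1ccccc1)-c1cc(ccc1)O`.

As drawn, the step is the Claisen rearrangement of an allyl aryl ether.

I read the drawing. O5 carries the allyl chain through C1. C11 bears O5, and its two ring neighbours are C6 and C3. C6 carries the phenylsulfonyl group. C1-O5 breaks and C10-C3 forms. In the product C11 bears a carbonyl oxygen and C3 carries the allyl group, whose double bond has shifted from C10-C2 to C2-C1.

Now I follow the forecaster's thinking, one step at a time. The forecaster reasoned that the ortho position C6 was blocked by the sulfonyl group. It concluded that the allyl group must migrate to C3. The forecaster judged this the unfavourable direction on a naphthalene. It argued that attack next to the ring fusion would leave the second ring an intact benzene. Attack at C3 would force that ring into a quinoid arrangement. So both rings should lose their benzene character, and the product should lie far uphill.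

From there the forecaster reasoned toward the barrier. It expected the uphill product to raise it. It assumed that only part of the reaction energy would appear at the saddle point. The forecaster judged the sulfonyl group a small effect on the barrier. It thought the remote hydroxyphenyl group a spectator.

The lengths should have come from the same argument. The forecaster expected a late transition state. The breaking C1-O5 bond should be strongly stretched. The forming C10-C3 bond should be advanced, since the ring would have to lose much of its benzene character at the transition state.

I have the reasoning. Now the calculation.

Both energies and geometries were produced by OrbMol v2 (a neural network potential). The measure is gas-phase electronic energy, from the path's first minimum.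

How high is the climb? I write down a barrier of 39.5 kcal/mol. The blind forecast of 44.0 kcal/mol for the barrier lay 4.5 kcal/mol too high. The path was followed from a single initial conformer.

And the step as a whole? I note a reaction energy of 20.0 kcal/mol, between the two end minima.

Now the saddle point itself. GFN2-xTB gave the bond orders, of Wiberg's kind. I begin with the two bonds drawn as changing, and I find a bond order of 0.38 for C10-C3 at the saddle point and a bond order of 0.26 for C1-O5. In the allyl chain I read a bond order of 1.53 for C2-C1 and a bond order of 1.41 for C10-C2. Around the oxygen-bearing carbon I see a bond order of 1.46 for O5-C11 and a bond order of 1.23 for C11-C6. I move on to C3 and the ring fusion, and I get a bond order of 1.32 for C3-C4, a bond order of 1.42 for C4-C12 and a bond order of 1.41 for C13-C6.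

Next, the distances. I take the forming bond in the product, with a C10-C3 separation of 1.57 Å in the path's last minimum. The saddle point has a C10-C3 separation of 2.10 Å in the transition structure. The forecast of 2.15 Å for C10-C3 was 0.05 Å too long.

Then the breaking bond. The reactant has C1-O5 of length 1.44 Å at the reactant end of the path. The saddle point has C1-O5 of length 2.15 Å at the saddle. The forecast of 2.25 Å for C1-O5 was 0.10 Å too long. The potential aims to copy ωB97M-V/def2-TZVPD. The energy of the saddle point was lowered by three tenths of a kcal/mol, a shift fitted to DFT on like steps.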